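How far have the forming oxygen-carbon bond and the breaking carbon-bromine bond each changed at the saddle point of this step? The reaction as drawn is `n1c2c(cccc2ccc1)N/N=C(\CCC)[C:9]([O-:8])=O.c1c(ccc(c1)F)[CH2:7][Br:1]>>c1c(ccc(c1)F)[CH2:7][O:8][C:9](/C(CCC)=N/Nc1cccc2cccnc12)=O.[Br-:1]`. The drawing shows an SN2 attack on an alkyl halide by a carboxylate. In the structures, O8-C7 forms and C7-Br1 breaks. Which groups sit on or next to these atoms? In the substrate, the negatively charged O8 belongs to a carboxylate group on C9. C9 is joined to the carbon of a carbon-nitrogen double bond, and that carbon also carries a propyl group. The nitrogen of the double bond is bonded to another nitrogen, which bears a bicyclic ring system with one ring nitrogen. In the fluorobenzyl bromide, C7 bears two hydrogens, Br1 and a benzene ring with fluorine at the opposite ring position.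

How long are the two reacting bonds at the transition state, and what bond order does each carry there? The optimised structures have a C7-Br1 distance of 1.98 Å at the path's start and lengths of 2.08 Å for O8-C7 and 2.45 Å for C7-Br1 at the transition state. For the bond that forms, the calculation gives an O8-C7 distance of 1.45 Å at the product end. For the electronic side of the question, GFN2-xTB yielded both the charges and the Wiberg bond orders. The saddle point has O8-C7 with a bond order of 0.28 at the saddle and C7-Br1 with a bond order of 0.50. What of C9-O8, the link between the reacting oxygen and its own carbon? The same structure has C9-O8 with a bond order of 1.41. Which partner gives electrons, and which receives them? In the computed structure, the substrate has given up charge at the transition state, and the fluorobenzyl bromide has taken up charge at the saddle point.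

How high is the barrier to this arrangement of atoms? A neural network potential named OrbMol v2 yielded both energies and geometries. From here on, barriers start from the two partners' complex, in gas-phase free energy (Grimme's treatment of low modes, at 298 K and 1 atm), where nothing else is named. This step carries a barrier of 13.6 kcal/mol. The barrier rests on a single starting conformer. The potential was built to copy ωB97M-V in def2-TZVPD.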